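The forecaster thought first of a carbon shifting from nitrogen to oxygen across one small frame. The drawn structures show what has to happen when `C[C@H:6](O)[N:2](C)[C:5](N)=[O:9]` turns into `C/[N:2]=[C:5](\N)[O:9][C@H:6](C)O`. The carbon C6 carries a hydroxyl group and a methyl group. C6-N2 breaks and C6-O9 forms. N2-C5 rises to a double bond, and C5-O9 drops to a single bond. N2, C5, O9 and C6 are the four reacting atoms, and they close a ring of four atoms at the transition state.

The forecaster reasoned that a shift of this kind would be electronically unfavourable as a tightly bonded process. It expected C6 to take on cationic character while bridging N2 and O9. The forecaster argued that the lone pair of the hydroxyl oxygen on C6 could support the emptying orbital of the migrating carbon. The methyl group on C6 was expected to add some further support. The forecaster thought that the amino group on C5 would push electron density toward O9. Even so, the forecaster judged that breaking a carbon-nitrogen single bond through so small a ring should be costly. The bridging was expected to be nearly symmetric, so the two partial bonds should stretch to similar lengths. From that symmetry the forecaster inferred that the saddle point should lie about midway along the path.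

The optimised structures allow the geometry to be taken up bond by bond. The bond that forms ends as a C6-O9 distance of 1.44 Å at the product end of the path, and the saddle point shows a C6-O9 distance of 2.19 Å at the transition state. The forecast of 2.02 Å for C6-O9 came out 0.17 Å too short. The bond that breaks starts from a C6-N2 distance of 1.49 Å at the reactant end of the path, and the computed saddle point has a C6-N2 distance of 2.41 Å at the transition state. For this second length, the forecast of 2.08 Å for C6-N2 came out 0.33 Å too short. The motion across the saddle point has a single imaginary frequency of 428i cm-1.

How far each bond has changed is a question of bond orders, and here bond orders are Wiberg bond orders in the IAO basis and charges are IAO charges, at B3LYP-D3(BJ)/def2-SVP. By this count C6-N2 stands at 76% of its change in bond order at the transition state, while C6-O9 stands at 29% of its change in bond order. In the frame, the calculation finds a bond order of 1.46 for N2-C5 and a bond order of 1.31 for C5-O9. For both reacting bonds, the two forming and breaking bonds have made 53% of their change in bond order on average. On the place of the saddle point along the path: the blind forecast that the transition state would be central holds: the saddle point is central.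

The cost of the step remains. By convention, energies are given in electronic energy at M06-2X/def2-TZVP//B3LYP-D3(BJ)/def2-SVP in the gas phase, unless something else is named, and a barrier is counted from the minimum at the reactant end of the path. Between its two ends the step has a reaction energy in electronic energy between the minima at the two ends of the path at M06-2X/def2-TZVP//B3LYP-D3(BJ)/def2-SVP in the gas phase that comes to 17.7 kcal/mol. Across the three levels, on the geometries optimised at B3LYP-D3(BJ)/def2-SVP, the saddle point's and those of the minima on both sides, the barrier in electronic energy above the minimum at the reactant end of the path in the gas phase comes to 62.9 kcal/mol at B3LYP-D3(BJ)/def2-SVP, 64.1 kcal/mol at ωB97M-V/def2-TZVP and 66.8 kcal/mol at M06-2X/def2-TZVP. As to the height of the climb, the blind forecast of 41.0 kcal/mol for the barrier in electronic energy above the minimum at the reactant end of the path at M06-2X/def2-TZVP//B3LYP-D3(BJ)/def2-SVP in the gas phase came out 25.8 kcal/mol too low.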